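How far along its path does the saddle point of this step lie, how does that position go with the reaction energy, and does this step go with its class?

The groups at the reacting atoms can be read from the reaction as drawn: `CCOc1cccc([C:6]#[N+:5][S-:1])c1.Cl[C:7]#[CH:4]>>CCOc1cccc(-[c:6]2[n:5][s:1][cH:4][c:7]2Cl)c1`. In the reactant `CCOc1cccc([C:6]#[N+:5][S-:1])c1`, C6 bears an aromatic ring, and that ring carries an ethoxy group meta to the attachment point of C6. C6 is joined by a triple bond to N5, and N5 is joined to S1, which ends the chain. N5 carries a formal positive charge and S1 a formal negative charge. In the reactant `[CH:4]#[C:7]Cl`, a triple bond joins C7 and C4; C7 bears a chlorine atom and C4 bears a hydrogen atom.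

The step drawn here, read from left to right, is a 1,3-dipolar cycloaddition of a nitrile sulfide to an alkyne.

C6 and S1 are the two ends of the chain C6, N5, S1, and C7 and C4 are the two carbons of the triple bond of the partner. Two bonds form: C6-C7 and S1-C4. C6 meets the carbon that bears chlorine, and S1 meets the carbon that bears hydrogen. The product is `CCOc1cccc(-[c:6]2[n:5][s:1][cH:4][c:7]2Cl)c1`. It holds a five-membered ring of three carbons, one nitrogen and one sulfur. Round that ring run C6, N5, S1, C4 and C7, and C7 is joined to C6, so the ring closes. Every group stays where it stood in the reactants: the aromatic ring with its ethoxy group on C6, the chlorine atom on C7, the hydrogen atom on C4. In the product, then, the carbon that bears chlorine stands next to the carbon that bears the aromatic ring, and the carbon that bears hydrogen stands next to sulfur. N5 lies between C6 and S1 and bears no group of its own. C6-N5, drawn as a triple bond in the reactant, is drawn as a ring bond in the product, and C7-C4 likewise. Each of the two new bonds runs from one end of the chain to one carbon of the partner, and the progress of these two bonds marks the position along the path.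

At B3LYP-D3(BJ)/def2-SVP in the gas phase: electronic energies, counted from the complex of the two partners; a bond's progress is the share made of its change in Wiberg bond order between the path's two ends. 15.7 kcal/mol up to the saddle point, -75.7 kcal/mol from end to end of the path. At the saddle point C6-C7 measures 2.38 Å (bond order 0.21) and S1-C4 measures 2.66 Å (bond order 0.26). There the two forming bonds have come 19% of their way on the mean; in its class, 205 steps computed alike, the median is 18% and eight of ten lie between 16% and 20%: this step lies at the upper edge of that span, within a point of its end. Halved at the median of their reaction energies, -75.4 kcal/mol, these steps show a median of 17% at the saddle points of the more downhill half and of 19% in the other half: in this class the bonds have come less far at the saddle points of the more downhill steps; this step is of the more downhill half. Beside two other classes computed alike, from the most downhill on, each with its median reaction energy and the median of how far the bonds have come at its saddle points: this step's class, 205 steps: -75.4 kcal/mol, 18%; a six-electron ring closure of a dienylketene to a cyclohexa-2,4-dienone, 94 steps: -28.2 kcal/mol, 28%; a 1,5-shift of an acyl group between the two oxygens of an enol ester of a 1,3-dicarbonyl compound, 73 steps: +0.3 kcal/mol, 50%. Eight of ten or more of the steps of this step's class keep within 2 points of its median; allow for as much on a next step of the class; less far the more downhill that next step is. On the same geometries the more reliable ωB97M-V/def2-TZVP gives this step a reaction energy of -83.9 kcal/mol. At ωB97M-V/def2-TZVP the median reaction energy for this step's class would be about -83 kcal/mol in place of -75.4 kcal/mol.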